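`O=[C:3]=[C:7](Cl)Cl.FC[C:1]#[CH:2]`

Look at what sits on the reacting atoms. In one molecule, C3 carries the oxygen and is double-bonded to C7, and C7 carries two chlorines. In the other, a triple bond joins C1, which carries the fluoromethyl group, to C2, which carries a hydrogen. The reaction as drawn is `O=[C:3]=[C:7](Cl)Cl.FC[C:1]#[CH:2]>>O=[C:3]1[C:7](Cl)(Cl)[CH:2]=[C:1]1CF`. The step drawn here, read from left to right, is a [2+2] cycloaddition of a ketene with an alkyne to a cyclobutenone. Two bonds form, C7-C2 and C3-C1. C7-C3 drops to a single bond, and C1-C2 ends as the double bond of the ring. The product, `O=C1C(CF)=CC1(Cl)Cl`, holds a four-membered ring with the two chlorines on one ring carbon and the fluoromethyl group on another.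

Before anyone plans around this step, some things are open. How high is the barrier between the two starting molecules and that ring? Which barrier is meant, given that one saddle point can be quoted as several numbers, all correct? And where does the step end up in energy?

We need a convention to begin with: unless something else is named, barriers are counted from the separated molecules and given in electronic energy, in the gas phase, at ωB97M-V/def2-TZVP//B3LYP-D3(BJ)/def2-SVP. On that count the step has a barrier of 20.1 kcal/mol at ωB97M-V/def2-TZVP//B3LYP-D3(BJ)/def2-SVP in the gas phase, in electronic energy, above the separated molecules.

That is the plainest number of the set. The next kind brings in the zero-point energy of the vibrations. Here the step shows a barrier of 20.2 kcal/mol at ωB97M-V/def2-TZVP//B3LYP-D3(BJ)/def2-SVP in the gas phase, in electronic energy with zero-point energy, above the separated molecules. Going from electronic energy to electronic energy with zero-point energy at B3LYP-D3(BJ)/def2-SVP in the gas phase moves the barrier, counted from the separated molecules, by 0.1 kcal/mol: the two values count as about the same. Enthalpy is next in line. For the same saddle point the calculation places a barrier of 19.8 kcal/mol at ωB97M-V/def2-TZVP//B3LYP-D3(BJ)/def2-SVP in the gas phase, in enthalpy, above the separated molecules. Going from electronic energy to enthalpy at B3LYP-D3(BJ)/def2-SVP in the gas phase moves the barrier, counted from the separated molecules, by 0.3 kcal/mol: the two values count as about the same.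

Now comes the kind of energy a chemist reaches for when choosing a temperature. The free energy of activation is the difference in free energy between the saddle point and the starting molecules, the quantity that sets the rate of a reaction at a given temperature. With all the vibrations treated as harmonic, the calculation arrives at a barrier of 31.9 kcal/mol at ωB97M-V/def2-TZVP//B3LYP-D3(BJ)/def2-SVP in the gas phase, in free energy (harmonic, 1 atm), above the separated molecules. Going from electronic energy to free energy (harmonic, 1 atm) at B3LYP-D3(BJ)/def2-SVP in the gas phase raises the barrier, counted from the separated molecules, by 11.8 kcal/mol. The low modes can be handled another way, after Grimme. That treatment brings a barrier of 32.7 kcal/mol at ωB97M-V/def2-TZVP//B3LYP-D3(BJ)/def2-SVP in the gas phase, in free energy (low modes after Grimme, 1 atm), above the separated molecules.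

The standard state is the remaining setting on this step. With harmonic modes and the other standard state, the step shows a barrier of 30.0 kcal/mol at ωB97M-V/def2-TZVP//B3LYP-D3(BJ)/def2-SVP in the gas phase, in free energy (harmonic, 1 M), above the separated molecules. With the low modes after Grimme again, it shows a barrier of 30.8 kcal/mol at ωB97M-V/def2-TZVP//B3LYP-D3(BJ)/def2-SVP in the gas phase, in free energy (low modes after Grimme, 1 M), above the separated molecules.

That covers the climb, and what remains is where the step leads. The step has a -52.4 kcal/mol reaction energy at B3LYP-D3(BJ)/def2-SVP in the gas phase, in electronic energy, between the minima at the two ends of the path. It shows a -52.5 kcal/mol reaction energy at ωB97M-V/def2-TZVP//B3LYP-D3(BJ)/def2-SVP in the gas phase, in electronic energy, between the minima at the two ends of the path.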